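`COC(OC)[C@@H:2]1[N:9]=[C:8](OC)[CH2:6]1`

The bond C6-C2 has to break in `COC(OC)[C@@H:2]1[N:9]=[C:8](OC)[CH2:6]1>>COC(OC)/[CH:2]=[N:9]/[C:8](OC)=[CH2:6]`. No bond forms between atoms that were unconnected. C6-C8 rises to a double bond, N9-C2 rises to a double bond, and C8-N9 drops to a single bond. The reactant carries a four-membered ring, and the product is an open chain. A methoxy group stands on C8, and the carbon joined to C2 carries two methoxy groups. The step drawn here, read from left to right, is a four-electron ring opening of a 1-azetine.

How high is the saddle point between these two structures, and what becomes of that height when the energy is counted another way? Every figure that comes below belongs to the same saddle point. The level is ωB97M-V/def2-TZVP//B3LYP-D3(BJ)/def2-SVP in the gas phase and the energies are given in electronic energy, unless something else is named; a barrier is counted from the reactant at its lowest located minimum. The calculation finds a barrier of 41.6 kcal/mol in electronic energy above the reactant at its lowest located minimum at ωB97M-V/def2-TZVP//B3LYP-D3(BJ)/def2-SVP in the gas phase.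

What happens when the vibrations enter? Zero-point energy is the vibrational energy that a molecule retains even in its lowest vibrational state. The saddle point then stands at a barrier of 39.6 kcal/mol in electronic energy with zero-point energy above the reactant at its lowest located minimum at ωB97M-V/def2-TZVP//B3LYP-D3(BJ)/def2-SVP in the gas phase. Going from electronic energy to electronic energy with zero-point energy at B3LYP-D3(BJ)/def2-SVP in the gas phase lowers the barrier, counted from the reactant at its lowest located minimum, by 2.0 kcal/mol.

The next figure for the step is a barrier of 39.6 kcal/mol in enthalpy above the reactant at its lowest located minimum at ωB97M-V/def2-TZVP//B3LYP-D3(BJ)/def2-SVP in the gas phase. Going from electronic energy to enthalpy at B3LYP-D3(BJ)/def2-SVP in the gas phase lowers the barrier, counted from the reactant at its lowest located minimum, by 2.0 kcal/mol.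

Two further choices remain for the same saddle point. Here the step has a barrier of 39.7 kcal/mol in free energy (harmonic, 1 atm) above the reactant at its lowest located minimum at ωB97M-V/def2-TZVP//B3LYP-D3(BJ)/def2-SVP in the gas phase. Going from electronic energy to free energy (harmonic, 1 atm) at B3LYP-D3(BJ)/def2-SVP in the gas phase lowers the barrier, counted from the reactant at its lowest located minimum, by 1.9 kcal/mol.

What does the treatment of the low modes do to that figure? The computed step has a barrier of 39.6 kcal/mol in free energy (low modes after Grimme, 1 atm) above the reactant at its lowest located minimum at ωB97M-V/def2-TZVP//B3LYP-D3(BJ)/def2-SVP in the gas phase. Going from electronic energy to free energy (low modes after Grimme, 1 atm) at B3LYP-D3(BJ)/def2-SVP in the gas phase lowers the barrier, counted from the reactant at its lowest located minimum, by 2.0 kcal/mol.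

One last choice applies to both of these figures. The harmonic figure becomes a barrier of 39.7 kcal/mol in free energy (harmonic, 1 M) above the reactant at its lowest located minimum at ωB97M-V/def2-TZVP//B3LYP-D3(BJ)/def2-SVP in the gas phase. The other treatment comes to a barrier of 39.6 kcal/mol in free energy (low modes after Grimme, 1 M) above the reactant at its lowest located minimum at ωB97M-V/def2-TZVP//B3LYP-D3(BJ)/def2-SVP in the gas phase.

Where does the step lead once the ring has opened? The opening shows a reaction energy of 3.5 kcal/mol in electronic energy between the minima at the two ends of the path at B3LYP-D3(BJ)/def2-SVP in the gas phase. The step has a reaction energy of 8.2 kcal/mol in electronic energy between the minima at the two ends of the path at ωB97M-V/def2-TZVP//B3LYP-D3(BJ)/def2-SVP in the gas phase.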